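The bonds to be made and changed are named by the atom labels of the reaction as drawn: `Cl[C:5]1=[CH:7][CH:1]=[CH:9]C1.N#C[C:6]#[C:2]C#N>>N#C[C:6]1=[C:2](C#N)[C@@H:9]2C[C@@:5]1(Cl)[CH:7]=[CH:1]2`. The step drawn here, read from left to right, is a Diels-Alder reaction with an alkyne as the dienophile. Two molecules stand on the left. One is a chlorocyclopentadiene, a ring of five carbons in which C5 is double-bonded to C7, C7 is singly bonded to C1, C1 is double-bonded to C9, and an unlabelled methylene carbon links C9 back to C5. The other is dicyanoacetylene, a chain in which C6 and C2 are joined by a triple bond and each carries one cyano group. One molecule stands on the right, a chlorinated dicyanonorbornadiene, with C5 and C9 as its bridgeheads and the methylene carbon as its one-carbon bridge. The new bonds are C5-C6 and C9-C2. C5-C7 drops to a single bond, and C1-C9 drops to a single bond. C7-C1 rises to a double bond. C6-C2 is triple on the left and double on the right. Of the two diene ends that take the new bonds, C5 is the one with the chlorine, and C9 carries a hydrogen. The comparison is of electronic energies in the gas phase; both levels are run on one set of geometries, from B3LYP-D3(BJ)/def2-SVP; by reaction energy is meant the difference between the separate, relaxed molecules of the two sides. At M06-2X/def2-TZVP this step's reaction energy is -37.2 kcal/mol; at ωB97M-V/def2-TZVP it is -42.8 kcal/mol: the reaction energy shifts by -5.6 kcal/mol. Among the 121 steps counted for this class, the shift has its median at -4.1 kcal/mol; -5.1 kcal/mol to -3.3 kcal/mol holds eight of ten; this step, one of those counted, lies under that span. With a further step of this class in hand, the class's rule gives that step's reaction energy at ωB97M-V/def2-TZVP as the one at M06-2X/def2-TZVP less 4.1 kcal/mol, allowing 1.0 kcal/mol, as far as that span reaches from the median; what the margin covers is the shift's spread among the counted steps, not the error of either level. For this step the rule yields -37.2 kcal/mol less 4.1 kcal/mol, that is -41.3 kcal/mol; at ωB97M-V/def2-TZVP the calculation gives -42.8 kcal/mol; the difference, 1.5 kcal/mol, is outside the margin.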